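`C[BH-:1](C)[N+:6](c1ccoc1)=[CH2:5]>>C[B:1](C)[N:6](c1ccoc1)[CH3:5]`

`C[BH-:1](C)[N+:6](c1cccc(Cl)c1)=[CH2:5]>>C[B:1](C)[N:6](c1cccc(Cl)c1)[CH3:5]`

The pair shown is made of two reactions of a single class: from left to right as drawn, a hydride shift from boron to carbon in the Lewis adduct of a borane and an imine each time.

The 3-furyl member and the 3-chlorophenyl member share one reacting core: boron B1 with two methyl groups, joined to nitrogen N6. In each member the left-hand side is one molecule. There B1 also bears hydrogen H1 and a formal negative charge, while N6 bears a formal positive charge and is double-bonded to the methylene carbon C5. The right-hand side of each member is also one molecule, now with no formal charges. B1 has three bonds, to its two methyl carbons and to N6, and C5 is a methyl group on N6. The right-hand side has one new bond, H1-C5. The B1-H1 bond is lost. C5-N6 drops to a single bond. The one group that is changed is the ring on N6. In the 3-furyl member it is a five-membered ring of four carbons and one oxygen; in the 3-chlorophenyl member it is a six-membered carbon ring bearing one chlorine. On both sides of each reaction a ring carbon is bonded directly to N6, so the group sits on an atom whose bonds change. The oxygen of the 3-furyl member and the chlorine-bearing carbon of the 3-chlorophenyl member each lie next but one to that ring carbon.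

The level B3LYP-D3(BJ)/def2-SVP and the gas phase are common to the four reaction energies; one definition serves both members: right-hand side less left-hand side, taken between the reactant and the product, each at its lowest located minimum; the same structures, optimised at B3LYP-D3(BJ)/def2-SVP, are used for both kinds of energy, and the harmonic frequencies come from that level; lower means more negative or less positive, and a lower member is named only where the two differ by more than 1.0 kcal/mol; the conditions behind a free energy are an ideal gas at 1 atm for each molecule, and 298.15 K.

In electronic energy the 3-furyl member shows a reaction energy of -36.5 kcal/mol, the 3-chlorophenyl member one of -37.9 kcal/mol; the 3-chlorophenyl member's reaction energy is the lower of the two, by 1.4 kcal/mol.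

For the reaction energy in free energy the calculation returns -36.5 kcal/mol for the 3-furyl member and -38.3 kcal/mol for the 3-chlorophenyl member; the 3-chlorophenyl member's reaction energy is the lower of the two, by 1.8 kcal/mol.

Subtracting the 3-furyl member's reaction energy from the 3-chlorophenyl member's gives the energy of a formal exchange: the 3-chlorophenyl member's reaction forwards, the 3-furyl member's backwards.

Between electronic energy and free energy the shifts in reaction energy are 0.0 kcal/mol for the 3-furyl member, -0.4 kcal/mol for the 3-chlorophenyl member; the difference between the two changes by 0.4 kcal/mol, from -1.4 kcal/mol to -1.8 kcal/mol.

Within the class (115 counted pairs from 80 reactions), this change of the kind of energy shifts a reaction energy by 2.0 kcal/mol and the difference within a pair by 0.6 kcal/mol, median sizes; in eight pairs out of ten the difference changes by at most 1.2 kcal/mol; for the 79 pairs that can be ranked in electronic energy, the ranking in free energy is the same in 63, reversed in none and too close to call in 16; that count includes this pair.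

On a further pair from this class, estimate the difference in free energy by the one in electronic energy; eight times out of ten the two lie within 1.2 kcal/mol; of the 79 ranked pairs the ranking survives in 63; for a single reaction energy the median shift is 2.0 kcal/mol, two times the difference's 0.6 kcal/mol or more; the accuracy of the harmonic treatment is not what these counts test.

In this pair the difference changes by 0.4 kcal/mol, within the rule's 1.2 kcal/mol; and the 3-chlorophenyl member keeps the lower reaction energy from electronic energy to free energy.

How often such an estimate holds was counted on some computed cases of the class; for further cases it may hold less often.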